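Question: what happens at the labelled atoms in `C[B:5](C)[CH2:8]/[CH:6]=[CH:2]/c1ccc(Cl)cc1>>C[B:5](C)[C@H:2](c1ccc(Cl)cc1)[CH:6]=[CH2:8]`, and how does the computed barrier of this step depend on the method behind it?

B5-C2 has to be made and B5-C8 has to be broken, so the boron atom B5 exchanges one carbon partner for another. The step drawn here, read from left to right, is a 1,3-borotropic shift of an allylboron compound.

The reactant is a neutral molecule built on a chain of three carbons, C8, C6 and C2, with boron at one end and an aryl group at the other. B5 carries two methyl groups and C8, three bonds to carbon in all, and has no formal charge. C8 is a methylene carbon with two hydrogens, bonded to B5 and to C6. C6 and C2 each bear one hydrogen and are joined by a double bond, drawn trans, with C8 and the aryl group on opposite sides. C2 also bears the aryl group, a benzene ring with a chlorine para to the point of attachment. The chlorine, the ring and the two methyl groups on boron stand outside the bonds that change.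

Four atoms react: B5, C8, C6 and C2. B5-C2 forms and B5-C8 breaks, which carries boron to the opposite end of the chain. C8-C6 rises to a double bond and C6-C2 drops to a single bond. In the product, an isomer of the reactant, C2 is a stereocentre, drawn as one configuration, bearing hydrogen, the aryl group, B5 and C6, and the new double bond ends in C8 as a terminal methylene group.

Gas phase, electronic energies, barriers from the reactant at its lowest located minimum; the geometries come from B3LYP-D3(BJ)/def2-SVP. Between B3LYP-D3(BJ)/def2-SVP and ωB97M-V/def2-TZVP this step's barrier moves by -3.3 kcal/mol: from 16.3 kcal/mol to 13.0 kcal/mol. Its class, 131 steps computed alike, has a median of -1.6 kcal/mol for that change, with eight of ten from -2.9 kcal/mol to -0.5 kcal/mol: this step lies under the lower end of that span. A next step of this class computed alike: its barrier at B3LYP-D3(BJ)/def2-SVP plus the class's median, give or take 1.3 kcal/mol, is what to expect at ωB97M-V/def2-TZVP: it held in eight of ten or more of these steps. For this step the sum did not come within the allowance: 14.7 kcal/mol, 1.7 kcal/mol from its barrier at ωB97M-V/def2-TZVP; taken as it is, the barrier at B3LYP-D3(BJ)/def2-SVP misses that at ωB97M-V/def2-TZVP by 3.3 kcal/mol; this step is itself among the 131 steps counted.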